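What does the barrier of this step come to at two levels of calculation, and what of it carries over to a next step of its class?

In `C/[N:5]=[CH:1]\C.N[CH:9]=[O:7]>>C[N:5]1[CH:9](N)[O:7][CH:1]1C`, a methyl group sits on each end of the imine double bond, on C1 and on N5, and C1 also bears one hydrogen, while the formamide carbon C9 bears an amino group and one hydrogen next to its double bond to O7. A carbon-nitrogen bond forms, a carbon-oxygen bond forms, a carbon-nitrogen double bond becomes a single bond and a carbon-oxygen double bond becomes a single bond: this step and the other members of its class, steps that start from two molecules, taken from a public data set and computed anew, share this pattern of bonds. The class takes in which changing bonds share an atom and leaves out all else in a structure; in size the members go up to 9 non-hydrogen atoms.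

The imine `C/[CH:1]=[N:5]\C` supplies the carbon-nitrogen double bond, and the amide `N[CH:9]=[O:7]`, formamide, supplies the carbon-oxygen double bond. Neither molecule carries a formal charge. Two bonds form between the partners: N5-C9 forms, joining the imine nitrogen to the formamide carbon, and C1-O7 forms, joining the imine carbon to the formamide oxygen. C9-O7 drops to a single bond, and C1-N5 drops to a single bond. At the saddle point C1, N5, C9 and O7 form a ring of four atoms. The product `C[CH:1]1[O:7][CH:9](N)[N:5]1C` holds a four-membered ring of one oxygen, one nitrogen and two carbons. In it N5 is bonded to three carbons and O7 to two, C1 bears one nitrogen and one oxygen, and C9 bears two nitrogens and one oxygen.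

Counted from the separated molecules: electronic energies, gas phase, geometries from B3LYP-D3(BJ)/def2-SVP throughout. -0.1 kcal/mol: by so much this step's barrier moves from B3LYP-D3(BJ)/def2-SVP, 41.5 kcal/mol, to ωB97M-V/def2-TZVP, 41.4 kcal/mol. The 88 steps of its class computed alike show +1.0 kcal/mol in the median for that change, eight of ten between -0.4 kcal/mol and +2.4 kcal/mol: this step lies inside that span. The class's median move, +1.0 kcal/mol, is smaller than the allowance, so it is the allowance that counts; what carries over to a next step computed alike is the barrier at B3LYP-D3(BJ)/def2-SVP plus the class's median, with an allowance of 1.4 kcal/mol, as an estimate of the barrier at ωB97M-V/def2-TZVP: of the steps counted, eight of ten or more bear that out. This step's own barriers, 41.5 kcal/mol at B3LYP-D3(BJ)/def2-SVP and 41.4 kcal/mol at ωB97M-V/def2-TZVP, differ by 0.1 kcal/mol; the class's median added gives a sum of 42.5 kcal/mol, 1.1 kcal/mol away: within the allowance; for this one step adding the median widens the miss. This step is one of the 88 steps counted.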